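`C=C[C:4]#[N+:9][O-:2].CC[CH:7]=[S:3]`

The question is this: in one ring-forming reaction with four members, how high is the barrier in each member, and which other quantity changes from member to member along with it?

The one position that varies is the group on C7, and the groups tried there are ethyl, hydrogen, methyl and methoxymethyl. The ethyl member serves as the drawn example: `C=C[C:4]#[N+:9][O-:2].CC[CH:7]=[S:3]>>C=C[C:4]1=[N:9][O:2][C@@H:7](CC)[S:3]1`. The partner `C=C[C:4]#[N+:9][O-:2]` stays the same throughout. It carries the chain of C4, N9 and O2, with a formal plus charge on N9, a formal minus charge on O2 and a vinyl group on C4. The other partner holds the double bond between C7 and S3. It is `CCC=S` for ethyl, `C=S` for hydrogen, `CC=S` for methyl and `COCC=S` for methoxymethyl.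

All four members share the same changes. Two bonds form, C4-S3 and O2-C7. S3-C7 drops to a single bond. C4-N9 is drawn triple in the reactant and double in the product. At the transition state the reacting atoms C4, S3, C7, O2 and N9 form a ring of five atoms. Every product, as drawn, holds a five-membered ring with the vinyl group on C4.

What differs sits directly on a reacting atom: the varied group is bonded to C7, the carbon that bonds to O2 in the product. As drawn, the members fall into two groups. In the hydrogen member C7 bears two hydrogens and no carbon group. In the ethyl, methyl and methoxymethyl members C7 bears one hydrogen and one carbon group, and C7 is a stereocentre in the product. Among these three, the methoxymethyl member alone carries an ether oxygen, one carbon away from C7.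

The first thing to settle is the height of each barrier. Throughout this answer, energies are given in electronic energy at ωB97M-V/def2-TZVP//B3LYP-D3(BJ)/def2-SVP in the gas phase, unless something else is named, and a barrier is counted from the separated molecules. In rising order of the barrier in electronic energy above the separated molecules at ωB97M-V/def2-TZVP//B3LYP-D3(BJ)/def2-SVP in the gas phase: the hydrogen member, 1.0 kcal/mol; the methoxymethyl member, 2.1 kcal/mol, and the ethyl member, 2.4 kcal/mol, and the methyl member, 2.5 kcal/mol, about the same. That order spans a range of 1.5 kcal/mol between the lowest and the highest value of the barrier in electronic energy above the separated molecules at ωB97M-V/def2-TZVP//B3LYP-D3(BJ)/def2-SVP in the gas phase in the series.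

Now the other quantities, one at a time. Does the reaction energy change along with the barrier? Taking the partners in the order named at the start, the calculation has a reaction energy for the ethyl member of -50.5 kcal/mol in electronic energy between the separate, relaxed molecules of the two sides at ωB97M-V/def2-TZVP//B3LYP-D3(BJ)/def2-SVP in the gas phase. Next comes a reaction energy for the hydrogen member of -51.1 kcal/mol in electronic energy between the separate, relaxed molecules of the two sides at ωB97M-V/def2-TZVP//B3LYP-D3(BJ)/def2-SVP in the gas phase. Then comes a reaction energy for the methyl member of -49.8 kcal/mol in electronic energy between the separate, relaxed molecules of the two sides at ωB97M-V/def2-TZVP//B3LYP-D3(BJ)/def2-SVP in the gas phase. The fourth partner brings a reaction energy for the methoxymethyl member of -50.9 kcal/mol in electronic energy between the separate, relaxed molecules of the two sides at ωB97M-V/def2-TZVP//B3LYP-D3(BJ)/def2-SVP in the gas phase.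

The remaining quantities belong to the bonds and atoms at the transition state. Charges are IAO charges and bond orders are Wiberg bond orders in the IAO basis, at B3LYP-D3(BJ)/def2-SVP. How far have C4-S3 and O2-C7 come? The transition state is early in all four members. The two forming bonds have made 24% of their change in bond order on average at the transition state of the ethyl member, and the two forming bonds have made 23% of their change in bond order on average at the transition state of the hydrogen member. The two forming bonds have made 24% of their change in bond order on average at the transition state of the methyl member, and the two forming bonds have made 24% of their change in bond order on average at the transition state of the methoxymethyl member.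

Each of the two forming bonds also has a length in these structures. What are those lengths in the four members? The optimised structures show lengths of 2.48 Å for C4-S3 and 2.33 Å for O2-C7 at the transition state of the ethyl member and lengths of 2.51 Å for C4-S3 and 2.27 Å for O2-C7 at the transition state of the hydrogen member. For the two remaining partners the distances are lengths of 2.48 Å for C4-S3 and 2.30 Å for O2-C7 at the transition state of the methyl member and lengths of 2.48 Å for C4-S3 and 2.32 Å for O2-C7 at the transition state of the methoxymethyl member.

How evenly do the two bonds change? The computed measure comes to a synchronicity of 0.95 at the transition state of the ethyl member and a synchronicity of 1.00 at the transition state of the hydrogen member. Next to these stand a synchronicity of 0.96 at the transition state of the methyl member and a synchronicity of 0.97 at the transition state of the methoxymethyl member. Two members have a particular fact of their own here. At the transition state of the hydrogen member, C4-S3 and O2-C7 are about equally far along, and at the transition state of the methoxymethyl member, C4-S3 and O2-C7 are about equally far along.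

Charges come next, one atom at a time. What charge does O2 carry in each member as it bonds to C7? In rising order of the charge on O2 at the transition state: the ethyl member, -0.31 e, and the methoxymethyl member, -0.31 e, and the methyl member, -0.31 e, about the same; the hydrogen member, -0.28 e. C7 itself carries the varied group, and its charge is the next to ask about. In the computed structures there stand a charge of -0.16 e on C7 at the transition state of the ethyl member and a charge of -0.32 e on C7 at the transition state of the hydrogen member. The remaining pair shows a charge of -0.15 e on C7 at the transition state of the methyl member and a charge of -0.18 e on C7 at the transition state of the methoxymethyl member.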